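Two new bonds have to be made in `O=[C:6]=[CH:4]Br.O=[N+]([O-])c1cccc([CH:9]=[O:3])c1>>O=[N+]([O-])c1cccc([C@H:9]2[C@H:4](Br)[C:6](=O)[O:3]2)c1`: C4-C9 and C6-O3. Nothing in the drawing breaks outright, yet two double bonds have to give way: C4-C6 drops to a single bond, and C9-O3 drops to a single bond as well.

Take the partners one at a time. In `O=[C:6]=[CH:4]Br`, C6 carries a doubly bonded oxygen and is doubly bonded to C4 as well, and C4 carries the bromine and one hydrogen. In `O=[N+]([O-])c1cccc([CH:9]=[O:3])c1`, C9 is the aldehyde carbon, doubly bonded to O3 and attached to a benzene ring, and a nitro group stands on that ring in the meta position. So C4 has to find C9, and C6 has to find O3.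

The product `O=[C:6]1[O:3][C@@H:9](c2cccc([N+](=O)[O-])c2)[C@@H:4]1Br` holds a four-membered ring with one oxygen in it. That ring runs through C9, C4, C6 and O3, in that order, and C6 keeps its outer oxygen. All other connections stay as drawn: the bromine stays on C4, the hydrogen stays on C9, and the nitro group stays on the benzene ring. Both C4 and C9 end up with four different groups, and the drawing fixes both centres.

The step drawn here, read from left to right, is a [2+2] cycloaddition of a ketene with a carbonyl compound to a beta-lactone.

The drawing leaves open how high the climb is and how the two new bonds share the work, so numbers are needed now. From here on, energies are given in electronic energy at B3LYP-D3(BJ)/def2-SVP in the gas phase, unless something else is named, and a barrier is counted from the complex of the two partners. Throughout, by bond order is meant the Wiberg bond order in the IAO basis.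

The two distances to watch are C6-O3 and C4-C9. In the calculation, at 2% of the stretch of the path in which the bonds change the electronic energy at B3LYP-D3(BJ)/def2-SVP in the gas phase is 11.2 kcal/mol above the complex of the two partners, with C4-C9 at 2.77 Å (bond order 0.03), C6-O3 at 2.18 Å (0.11).

How high is the top of the path? The calculation gives an 18.9 kcal/mol barrier in electronic energy above the complex of the two partners at B3LYP-D3(BJ)/def2-SVP in the gas phase. Beside it stands a 23.6 kcal/mol barrier in electronic energy above the complex of the two partners at ωB97M-V/def2-TZVP//B3LYP-D3(BJ)/def2-SVP in the gas phase.

Where does the transition state lie? The transition state lies at 29% of the stretch of the path in which the bonds change, and judged by how far the bond changes have come, the transition state is early.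

Which of the two new bonds has come further at that transition state? At the transition state, C4-C9 is less advanced than C6-O3.

And do C4-C9 and C6-O3 change together or one after the other? Along the path C6-O3 changes before C4-C9. C6-O3 reaches half of its change at 27% of the stretch of the path in which the bonds change, and C4-C9 reaches half of its change at 55% of that stretch. The path runs in one stage.

The bonds to look at next are C4-C9, between the bromine-bearing carbon and the aldehyde carbon, and C6-O3, between the ketene carbon and the aldehyde oxygen. On the path, at 76% of the stretch of the path in which the bonds change the electronic energy at B3LYP-D3(BJ)/def2-SVP in the gas phase is 8.2 kcal/mol above the complex of the two partners, with C4-C9 at 1.92 Å (bond order 0.75), C6-O3 at 1.40 Å (0.93).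

The point at 76% of that stretch is not the path's end: its energy stands 33.0 kcal/mol above the minimum at the product end of the path. The step has a reaction energy in electronic energy between the minima at the two ends of the path at B3LYP-D3(BJ)/def2-SVP in the gas phase that comes to -24.8 kcal/mol.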